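Bonds to make and break in `O=[C:4]([CH:9]=[N+:5]=[N-:3])[CH2:6]Cc1ccc(F)cc1>>[N:3]#[N:5].O=[C:4]=[CH:9][CH2:6]Cc1ccc(F)cc1`: C6-C9 forms, while C6-C4 and C9-N5 break. The step drawn here, read from left to right, is a Wolff rearrangement. One molecule stands on the left, the diazo ketone `[N-]=[N+]=CC(=O)CCc1ccc(F)cc1`; two stand on the right, dinitrogen and the ketene `O=C=CCCc1ccc(F)cc1`.

Start at C4, the carbonyl carbon. In the reactant it carries the oxygen, C6 and C9. C6 is a methylene carbon at the head of the side chain: it is joined to a second methylene, and that one to a benzene ring with fluorine para to the chain. C9 carries one hydrogen and is doubly bonded to N5. N5 is the middle atom of the diazo group and has the formal positive charge; N3 is the terminal nitrogen and has the formal negative charge. The reacting atoms therefore form one connected run: C6, C4, C9, N5, N3.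

Two bonds break, one forms, and two more change order. C9-N5 breaks, and the two nitrogens leave C9 as one unit. C6-C4 breaks and C6-C9 forms, so the chain carbon C6 changes its partner from C4 to C9. C4-C9 rises to a double bond. N5-N3, drawn as a double bond in the diazo group, is a triple bond in dinitrogen, with neither nitrogen charged. In the ketene, C4 bears the oxygen and C9, with a double bond to each, and C9 bears its hydrogen and C6. The second methylene and the fluorinated ring carry no change of bond.

Geometries from B3LYP-D3(BJ)/def2-SVP; on them electronic energies in the gas phase, barriers from the reactant at its lowest located minimum. The barrier of this step: 43.3 kcal/mol at B3LYP-D3(BJ)/def2-SVP; 32.9 kcal/mol at ωB97M-V/def2-TZVP; the move, -10.4 kcal/mol. Among the 101 steps of its class computed alike the median move is -10.2 kcal/mol; between -11.1 kcal/mol and -8.2 kcal/mol lie eight of ten: this step lies inside that span. What to allow for on a next step of this class computed alike: 2.0 kcal/mol around the barrier at B3LYP-D3(BJ)/def2-SVP with the class's median added, as in eight of ten or more of these steps. For this step too the sum came within the allowance: 33.1 kcal/mol, 0.2 kcal/mol from its barrier at ωB97M-V/def2-TZVP; taken as it is, the barrier at B3LYP-D3(BJ)/def2-SVP misses that at ωB97M-V/def2-TZVP by 10.4 kcal/mol; this step is itself among the 101 steps counted.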